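The bonds to be made and broken are read from `CC(=O)[CH:6]=[N+:5]=[N-:8].C/[CH:3]=[CH:9]/CO>>CC(=O)[C@H:6]1[N:5]=[N:8][C@@H:9](CO)[C@@H:3]1C`. As drawn, from left to right, this step is a 1,3-dipolar cycloaddition of a diazo compound to an alkene. The diazo compound, `CC(=O)[CH:6]=[N+:5]=[N-:8]`, is diazoacetone: C6 carries one hydrogen and an acetyl group and is doubly bonded to N5, which bears a formal positive charge and is doubly bonded in turn to the terminal N8, which bears a formal negative charge. The alkene, `C/[CH:3]=[CH:9]/CO`, is crotyl alcohol, drawn trans: C3 carries a methyl group and one hydrogen, C9 carries a hydroxymethyl group and one hydrogen, and a double bond joins C3 and C9. The product side holds one molecule, `CC(=O)[C@H:6]1[N:5]=[N:8][C@@H:9](CO)[C@@H:3]1C`, a pyrazoline whose ring of five atoms runs C6, N5, N8, C9, C3 and back to C6. New on this side are two bonds, C6-C3 and N8-C9. C6-N5 drops to a single bond. C3-C9 drops to a single bond. No bond between two atoms is gone altogether. In the ring, C6 bears the acetyl group, C3 the methyl group and C9 the hydroxymethyl group; N5 and N8 are joined by a double bond and carry no formal charge. Each of the three ring carbons is drawn with one hydrogen and a defined configuration. All energies are electronic energies in the gas phase; each reaction energy is taken between the separate, relaxed molecules of the two sides; one set of geometries, optimised at B3LYP-D3(BJ)/def2-SVP, serves both levels. At M06-2X/def2-TZVP this step's reaction energy is -30.2 kcal/mol; at ωB97M-V/def2-TZVP it is -34.8 kcal/mol; that is a shift of -4.6 kcal/mol. Among the 719 steps counted for this class, shifts run from -4.9 kcal/mol to -3.6 kcal/mol in eight cases of ten, with a median of -4.3 kcal/mol; this step, one of those counted, lies inside that span. Given a further step of the class, the class's rule gives its reaction energy at ωB97M-V/def2-TZVP as the one at M06-2X/def2-TZVP less 4.3 kcal/mol; the margin is 0.7 kcal/mol, as far as that span reaches from the median; the margin tells how well the one level can stand in for the other in this class, not how accurate either is. For this step the rule yields -30.2 kcal/mol less 4.3 kcal/mol, that is -34.5 kcal/mol, where ωB97M-V/def2-TZVP gives -34.8 kcal/mol; 0.3 kcal/mol apart, inside the margin.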